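Which groups sit on the reacting atoms in `Cc1ccc([C:8](/[CH:6]=[C:5](/C)[O:9][CH:1]=O)=[O:2])cc1>>Cc1ccc(/[C:8](=[CH:6]/[C:5](C)=[O:9])[O:2][CH:1]=O)cc1`? C8 bears the methyl-substituted benzene ring and, in the reactant, the carbonyl oxygen O2. C6 bears one hydrogen and links C8 to C5. C5 bears a methyl group and O9, and O9 bears the formyl group, whose carbon is C1. C1 carries a hydrogen and a second oxygen, which stands outside the labels and is doubly bonded to C1 on both sides of the arrow.

Where does the formyl group end up? In the product, C1 is bonded to O2, and O9 is a carbonyl oxygen on C5. The formyl group has thus passed from O9 to O2. These two oxygens stand at the ends of a chain of three carbons: C5, C6 and C8.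

Which bonds form and break? One bond forms, O2-C1, and one breaks, O9-C1.

What happens to the bonds along the chain? The drawn double bonds trade places. C6-C5 drops to a single bond, and C8-C6 rises to a double bond. O2-C8 drops to a single bond, and C5-O9 rises to a double bond.

What separates the two ends of the reaction? Each side has a ketone carbonyl, a carbon-carbon double bond and an oxygen bearing the formyl group. In the reactant, the formyl-bearing oxygen stands on C5, the carbon with the methyl group, and the ketone carbon C8 holds the benzene ring. In the product, the formyl-bearing oxygen stands on C8, and the ketone carbon C5 holds the methyl group.

How high is the barrier to this shift of the formyl group?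

Each number in a solvent rests on single points at the gas-phase geometries, in electronic energy at B3LYP-D3(BJ)/def2-SVP, and is set against the gas phase; the barrier is counted from the minimum at the reactant end of the path; up to 0.5 kcal/mol counts as about the same. The calculation gives this shift a barrier of 10.1 kcal/mol in the gas phase. For acetonitrile, the conductor-like model lowers the barrier by 0.1 kcal/mol; SMD lowers it by 0.4 kcal/mol: both count as about the same as in the gas phase. For toluene, the conductor-like model lowers the barrier by 0.1 kcal/mol; SMD lowers it by 0.4 kcal/mol: both count as about the same as in the gas phase. Acetonitrile and toluene leave the barrier about where the other does, 0.0 kcal/mol apart, both in the conductor-like model.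

The charges are IAO charges. The labelled atoms are the formyl carbon C1, the oxygens O2 and O9, and the chain carbons C5, C6 and C8; at them O2-C1 forms, O9-C1 breaks, C8-C6 rises to a double bond, C5-O9 rises to a double bond, O2-C8 drops to a single bond and C6-C5 drops to a single bond. Signs aside, the labelled atoms bear about as much charge at the transition state as at the reactant end of the path. In every 100 steps computed alike whose labelled atoms bear about as much charge, signs aside, at the transition state, acetonitrile in the conductor-like model lowers the barrier in 46, raises it in 18 and leaves it about the same in 36: this step belongs to the 36 with about the same barrier; in SMD acetonitrile leaves this step's barrier about the same.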